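The groups on the reacting atoms can be read straight off `C/[CH:7]=[CH:5]/[CH:4]=[CH2:8].Fc1cccc([CH:3]=[O:9])c1>>C[C@H:7]1[CH:5]=[CH:4][CH2:8][C@H:3](c2cccc(F)c2)[O:9]1`. C7 is the diene end that carries a methyl group, and C8 is the methylene end with no substituent. C4 and C5 are the two inner carbons of the diene. C3 is the aldehyde carbon and bears the aromatic ring, which has a fluorine meta to the aldehyde, while O9 is the aldehyde oxygen.

The step drawn here, read from left to right, is a hetero-Diels-Alder reaction of a diene with a heterodienophile.

On paper, C8-C3 forms and C7-O9 forms, and these two new bonds close a ring of six atoms. In that ring, O9 is bonded to both C7 and C3. C4-C5 rises to a double bond, and C5-C7, C4-C8 and C3-O9 drop to single bonds.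

The forecaster reasoned that a carbonyl with no acid present is a reluctant partner. It reasoned that the strong carbon-oxygen pi bond is poorly matched in energy to the diene. An all-carbon cycloaddition should need less energy to get over the top. The forecaster expected the meta fluorine to help the aldehyde carbon only slightly. For the overall energy change, it expected a downhill step because two pi bonds would become two sigma bonds. It also expected far less energy back than from a carbon-only cycloaddition, since the carbon-oxygen pi bond would be given up and the diene would lose its conjugation.

Now for the numbers a chemist would want. Energies are given in electronic energy at ωB97M-V/def2-TZVP//B3LYP-D3(BJ)/def2-SVP in the gas phase and a barrier is counted from the separated molecules, unless something else is named. The transition state computed for this step is the exo one; the endo one lies lower in energy. The calculation gives a 23.6 kcal/mol barrier at ωB97M-V/def2-TZVP//B3LYP-D3(BJ)/def2-SVP in the gas phase, in electronic energy, above the separated molecules. The blind forecast of 30.0 kcal/mol for the barrier in electronic energy above the separated molecules at ωB97M-V/def2-TZVP//B3LYP-D3(BJ)/def2-SVP in the gas phase lies 6.4 kcal/mol over the calculated value.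

That same saddle point can be quoted in other kinds of energy. Next comes a 25.4 kcal/mol barrier at ωB97M-V/def2-TZVP//B3LYP-D3(BJ)/def2-SVP in the gas phase, in electronic energy with zero-point energy, above the separated molecules. Enthalpy brings a 24.5 kcal/mol barrier at ωB97M-V/def2-TZVP//B3LYP-D3(BJ)/def2-SVP in the gas phase, in enthalpy, above the separated molecules. The quantity that sets the rate of a step is the gap between the saddle point and the starting molecules once thermal motion is counted in. Here that quantity appears as a 38.4 kcal/mol barrier at ωB97M-V/def2-TZVP//B3LYP-D3(BJ)/def2-SVP in the gas phase, in free energy (harmonic, 1 atm), above the separated molecules. Treating the low modes differently brings a 39.4 kcal/mol barrier at ωB97M-V/def2-TZVP//B3LYP-D3(BJ)/def2-SVP in the gas phase, in free energy (low modes after Grimme, 1 atm), above the separated molecules. The other standard state gives a 36.5 kcal/mol barrier at ωB97M-V/def2-TZVP//B3LYP-D3(BJ)/def2-SVP in the gas phase, in free energy (harmonic, 1 M), above the separated molecules and a 37.5 kcal/mol barrier at ωB97M-V/def2-TZVP//B3LYP-D3(BJ)/def2-SVP in the gas phase, in free energy (low modes after Grimme, 1 M), above the separated molecules.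

The method is the other thing that can be changed. The barrier in electronic energy above the separated molecules in the gas phase, always with the saddle point and the minima on both sides as optimised at B3LYP-D3(BJ)/def2-SVP, comes to 18.9 kcal/mol at B3LYP-D3(BJ)/def2-SVP, 20.6 kcal/mol at M06-2X/6-31G(d), 16.8 kcal/mol at PBE0-D3(BJ)/def2-SVP, 25.4 kcal/mol at ωB97X-D/def2-TZVP and 23.6 kcal/mol at ωB97M-V/def2-TZVP. Taking the shifts one at a time, from B3LYP-D3(BJ)/def2-SVP to M06-2X/6-31G(d)//B3LYP-D3(BJ)/def2-SVP the barrier, counted from the separated molecules, rises by 1.7 kcal/mol; both barriers are in electronic energy in the gas phase. Next, from B3LYP-D3(BJ)/def2-SVP to PBE0-D3(BJ)/def2-SVP//B3LYP-D3(BJ)/def2-SVP the barrier, counted from the separated molecules, falls by 2.1 kcal/mol; both barriers are in electronic energy in the gas phase. Finally, from B3LYP-D3(BJ)/def2-SVP to ωB97X-D/def2-TZVP//B3LYP-D3(BJ)/def2-SVP the barrier, counted from the separated molecules, rises by 6.5 kcal/mol; both barriers are in electronic energy in the gas phase.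

What remains is where the step leads. The path ends with a reaction energy of -18.0 kcal/mol at B3LYP-D3(BJ)/def2-SVP in the gas phase, in electronic energy, between the minima at the two ends of the path. The same path also carries a reaction energy of -22.3 kcal/mol at ωB97M-V/def2-TZVP//B3LYP-D3(BJ)/def2-SVP in the gas phase, in electronic energy, between the minima at the two ends of the path. The step delivers a reaction energy of -25.0 kcal/mol at ωB97M-V/def2-TZVP//B3LYP-D3(BJ)/def2-SVP in the gas phase, in electronic energy, between the separate, relaxed molecules of the two sides. The blind forecast of -18.0 kcal/mol for the reaction energy in electronic energy between the separate, relaxed molecules of the two sides at ωB97M-V/def2-TZVP//B3LYP-D3(BJ)/def2-SVP in the gas phase lies 7.0 kcal/mol over the calculated value.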